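`CC[C:1]#[N+:3][N-:6]C.[CH:8]#[CH:4]>>CC[c:1]1[n:3][n:6](C)[cH:4][cH:8]1`

`C[N-:6][N+:3]#[C:1]C(F)(F)F.[CH:8]#[CH:4]>>C[n:6]1[n:3][c:1](C(F)(F)F)[cH:8][cH:4]1`

One class holds both reactions shown: taken from left to right as drawn, either one is a 1,3-dipolar cycloaddition of a nitrile imine to an alkyne.

One change between the ethyl member and the trifluoromethyl member: the ethyl member has an ethyl group on C1, the trifluoromethyl member a trifluoromethyl group there. The rest of this drawing goes for both. Left-hand side, two molecules. One is the nitrile imine: C1 triple-bonded to N3, N3 bonded to N6, N6 carrying a methyl group, with a formal plus on N3 and a formal minus on N6. The other is the alkyne, C8 triple-bonded to C4, one hydrogen on each. Right-hand side, one molecule: a five-membered ring running C1, N3, N6, C4, C8 and back to C1, with no formal charges. Two bonds form, C1-C8 and N6-C4, and these close the ring. No pair of atoms bonded on the left-hand side is unbonded on the right-hand side, so nothing breaks as drawn. C1-N3 and C8-C4 are triple bonds on the left-hand side and ring bonds on the right-hand side.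

Where the group sits: directly on C1, an atom whose bonds change, on both sides. On the left-hand side it stands on the carbon of the triple bond to N3; on the right-hand side it is a substituent on the ring carbon C1, whose ring neighbours are N3 and C8.

The level B3LYP-D3(BJ)/def2-SVP and electronic energy are common to the four reaction energies; either member's reaction energy is a difference between the separate, relaxed molecules of the two sides: right-hand side less left-hand side; the same structures, those optimised in the gas phase, are used in both media; reaction energies are ranked with their signs, the more negative being the lower, and not ranked at 1.0 kcal/mol or less apart.

The ethyl member's reaction energy in the gas phase amounts to -113.5 kcal/mol, the trifluoromethyl member's to -119.0 kcal/mol: the trifluoromethyl member is lower in reaction energy by 5.5 kcal/mol.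

Taken in a conductor-like polarizable continuum model of acetonitrile, the reaction energy is -111.2 kcal/mol in the ethyl member's case and -118.4 kcal/mol in the trifluoromethyl member's; the difference comes to 7.2 kcal/mol, and the lower value belongs to the trifluoromethyl member.

Subtracting the ethyl member's reaction energy from the trifluoromethyl member's gives the energy of a formal exchange: the trifluoromethyl member's reaction forwards, the ethyl member's backwards.

The step from the gas phase to the conductor-like model of acetonitrile changes the reaction energy of the ethyl member by +2.3 kcal/mol and that of the trifluoromethyl member by +0.6 kcal/mol; the difference was -5.5 kcal/mol and becomes -7.2 kcal/mol: a change of 1.7 kcal/mol.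

In this class, where 114 pairs of 136 reactions are counted, the median shift of a reaction energy is 1.3 kcal/mol in size, the median change of a difference 0.6 kcal/mol; eight in ten differences change by 1.2 kcal/mol or less; a lower member can be named in the gas phase in 87 pairs: in the conductor-like model of acetonitrile the same member is lower in 80, the other in none, and the call is too close in 7; that count includes this pair.

If the pair is a new one of this class, estimate the difference in the conductor-like model of acetonitrile by the one in the gas phase; eight times out of ten the two lie within 1.2 kcal/mol; in 80 of the 87 ranked pairs the lower member stays the same; single reaction energies are shifted at least twice as much, 1.3 kcal/mol against 0.6 kcal/mol in the median; agreement between the two settings is counted; the accuracy of the continuum model is a separate matter.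

Carried over unchanged, this pair's difference would be off by 1.7 kcal/mol, outside the 1.2 kcal/mol allowed; in the gas phase as in the conductor-like model of acetonitrile, the lower reaction energy belongs to the trifluoromethyl member.

How often such an estimate holds was counted on some computed cases of the class; for further cases it may hold less often.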